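Methyl vinyl ether and isocyanic acid meet in `C=[CH:9][O:7]C.N=[C:6]=[O:8]>>[H]/N=[C:6](/[O:8][CH:9]=C)[O:7]C`: in the ether, O7 carries a methyl group and is bonded to C9, a vinyl carbon bearing one hydrogen and a methylene end, while in the acid, C6 is doubly bonded to O8 and to a nitrogen that bears one hydrogen. Two carbon-oxygen bonds form, a carbon-oxygen bond breaks and a carbon-oxygen double bond becomes a single bond: this step and the other members of its class, steps that start from two molecules, taken from a public data set and computed anew, share this pattern of bonds. Of a structure only the changing bonds, and which of them have an atom in common, decide on membership; 10 non-hydrogen atoms is the largest member's size. Every atom is drawn without formal charge in the reactants and in the product. O7 and C9 are neighbours in the ether, C6 and O8 are neighbours in the acid, and each molecule brings one of its own bonds to the change. C9-O7 breaks and C6-O8 drops to a single bond. The two new bonds run between the molecules: O7-C6 forms and C9-O8 forms. At the saddle point the reacting atoms C6, O7, C9 and O8 form a ring of four atoms. In the product the two molecules are one: C6 bears the nitrogen with its hydrogen and two single-bonded oxygens, O7 now links the methyl group to C6, and O8 links C6 to the vinyl group. On geometries from B3LYP-D3(BJ)/def2-SVP throughout: electronic energies in the gas phase, with barriers from the separated molecules. From B3LYP/def2-SVP to B3LYP-D3(BJ)/def2-SVP this step's barrier goes from 70.6 kcal/mol to 66.7 kcal/mol: by -3.9 kcal/mol. In its class, 102 steps computed alike, the same change comes to -4.5 kcal/mol in the median and to between -6.0 kcal/mol and -3.7 kcal/mol in eight of ten: this step lies inside that span. An estimate for a next step of the class computed alike: its barrier at B3LYP/def2-SVP and the class's median on top, 1.5 kcal/mol either way, for the barrier at B3LYP-D3(BJ)/def2-SVP; eight of ten or more of the counted steps bear that out. If nothing is added, this step's barrier at B3LYP/def2-SVP is 3.9 kcal/mol off the one at B3LYP-D3(BJ)/def2-SVP; with the median added the sum reads 66.1 kcal/mol and misses by 0.6 kcal/mol: within the allowance. This step belongs to the 102 steps counted.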